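On seeing `C[CH2:6][CH2:2][C:8](=O)CN`, the forecaster thought of a four-centre fragmentation. The drawn structures fix what has to happen: C2-C8 breaks, C6-H6 breaks, C8-H6 forms, and the products are `NC[CH:8]=O` and `[CH2:2]=[CH:6]C`. The reacting atoms C6, C2, C8 and H6 close a ring of four atoms at the transition state.

What would such a ring cost? The forecaster reasoned that a hydrogen passing between two carbon atoms in so small a ring would have poor orbital overlap, so the barrier should lie above usual pericyclic values. The forecaster judged that the aminomethyl group on C8 would give only weak help through induction. It reasoned that the methyl group on C6 would help slightly by stabilising the emerging double bond and a partial positive character on C6. For the geometry, the forecaster pictured the bond from C2 to C8 as stretched but still unsevered, and it expected the hydrogen to sit near the midpoint of its transfer. The forecaster concluded that breaking and making would be roughly balanced, and that the transition state should therefore be central.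

What has to be known before any of this can be weighed? To begin with, whether the stationary point is a proper saddle point. The optimised structure has a single imaginary frequency of 892i cm-1, and the path has a single stage.

Where is the hydrogen? In the reactant minimum one finds C6-H6 at 1.10 Å at the reactant end of the path. At the saddle point the geometry shows C6-H6 at 1.74 Å at the transition state. The forecast of 1.45 Å for C6-H6 is 0.29 Å shorter than the calculated value. The hydrogen's other contact answers the same question from the other side: C8-H6 at the transition state, 1.23 Å, is shorter than C6-H6, 1.74 Å.

How far has the carbon skeleton opened? The starting value is C2-C8 at 1.52 Å at the reactant end of the path. The saddle point has C2-C8 at 1.67 Å at the transition state. On this bond, the forecast of 2.15 Å for C2-C8 is 0.48 Å longer than the calculated value.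

How high is the climb? A convention is needed for that: unless something else is named, an energy here is an electronic energy at M06-2X/def2-TZVP on geometries from B3LYP-D3(BJ)/def2-SVP in the gas phase, and a barrier is counted from the minimum at the reactant end of the path. The calculation finds a barrier in electronic energy above the minimum at the reactant end of the path at M06-2X/def2-TZVP//B3LYP-D3(BJ)/def2-SVP in the gas phase that comes to 76.0 kcal/mol. The blind forecast of 78.0 kcal/mol for the barrier in electronic energy above the minimum at the reactant end of the path at M06-2X/def2-TZVP//B3LYP-D3(BJ)/def2-SVP in the gas phase lies 2.0 kcal/mol over the calculated value and counts as a hit. The other end of the path lies at a reaction energy in electronic energy between the minima at the two ends of the path at M06-2X/def2-TZVP//B3LYP-D3(BJ)/def2-SVP in the gas phase that comes to 26.2 kcal/mol.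

Lengths alone leave open how far each bond has come. For that, bond orders are Wiberg bond orders in the IAO basis and charges are IAO charges, at B3LYP-D3(BJ)/def2-SVP. Bond by bond, C6-H6 has made 79% of its change in bond order at the transition state, and C8-H6 has made 72% of its change in bond order. For the skeleton, C2-C8 has made 26% of its change in bond order. Over the set, the three forming and breaking bonds have made 59% of their change in bond order on average. As to the place of the saddle point on the path, the blind forecast that the transition state would be central holds: this is a central transition state.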